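The cyclopropyl member: `C1CC1[N+:3](=[CH2:6])[O-:4].COC[C:8]#[C:2]C>>COC[C:8]1=[C:2](C)[CH2:6][N:3](C2CC2)[O:4]1`. The allyl member: `C=CC[N+:3](=[CH2:6])[O-:4].COC[C:8]#[C:2]C>>C=CC[N:3]1[CH2:6][C:2](C)=[C:8](COC)[O:4]1`. One class holds both reactions shown: taken from left to right as drawn, either one is a 1,3-dipolar cycloaddition of a nitrone to an alkyne.

The two members differ at one position, the group on N3: a cyclopropyl group in the cyclopropyl member, an allyl group in the allyl member. The left-hand side of each reaction holds two molecules. One is the nitrone, in which N3 carries that group and a formal positive charge, is bonded to O4 with its formal negative charge, and has a double bond to the methylene carbon C6. The other, common to both members, is an alkyne whose triple bond C2-C8 has a methyl group on C2 and a methoxymethyl group on C8. The right-hand side of each reaction holds one neutral molecule, a five-membered ring running N3, C6, C2, C8, O4 and back to N3. Two bonds are new on that side: C6-C2 and O4-C8. C6-N3 drops to a single bond, and C2-C8 is drawn double where the left-hand side has it triple. No bond breaks as drawn. The changed group stands on N3 on both sides, directly on an atom whose bonds change. In the allyl member, one methylene carbon separates N3 from the carbon-carbon double bond of the group; in the cyclopropyl member, one carbon of the three-membered ring is bonded to N3.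

Structures are not part of the comparison: reactants and products are those optimised at B3LYP-D3(BJ)/def2-SVP for both levels; lower means more negative or less positive, and a lower member is named only where the two differ by more than 1.0 kcal/mol; both reaction energies are defined alike: the difference between the separate, relaxed molecules of the two sides, with the left-hand side subtracted; only the level changes; the reaction energies stay electronic and in the gas phase. At B3LYP/def2-SVP the reaction energy of the cyclopropyl member is -41.8 kcal/mol and that of the allyl member -41.9 kcal/mol: too close to call, the difference being 0.1 kcal/mol. The reaction energies at B3LYP-D3(BJ)/def2-SVP are -48.9 kcal/mol (the cyclopropyl member) and -50.7 kcal/mol (the allyl member): a difference of 1.8 kcal/mol, and the allyl member lies lower. On paper, the allyl member's reaction forwards and the cyclopropyl member's backwards add up to an exchange, whose energy is the allyl member's reaction energy less the cyclopropyl member's. On going from B3LYP/def2-SVP to B3LYP-D3(BJ)/def2-SVP the reaction energy of the cyclopropyl member shifts by -7.1 kcal/mol, the one of the allyl member by -8.8 kcal/mol; the difference between the two changes by 1.7 kcal/mol, from -0.1 kcal/mol to -1.8 kcal/mol. For 482 counted pairs from 461 reactions of the class, a reaction energy shifts by 6.6 kcal/mol in the median, a difference by 0.6 kcal/mol (sizes only); eight in ten differences change by 1.2 kcal/mol at most; of 345 pairs with a lower member at B3LYP/def2-SVP, that member is still the lower at B3LYP-D3(BJ)/def2-SVP in 291, the other one in 1, and the call is too close in 53; this pair was itself counted for the class. On a further pair from this class, take the difference at B3LYP-D3(BJ)/def2-SVP to be its value at B3LYP/def2-SVP: within 1.2 kcal/mol of that value eight times out of ten; of the 345 ranked pairs the ranking survives in 291; a difference changes by 0.6 kcal/mol in the median, a reaction energy on its own shifts by 6.6 kcal/mol: at least twice as much; agreement between the two settings is counted; the accuracy of either level is a separate matter. This pair's own difference changes by 1.7 kcal/mol between the two settings, outside the rule's 1.2 kcal/mol; no ranking can be given at B3LYP/def2-SVP; at B3LYP-D3(BJ)/def2-SVP the allyl member is the lower.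

How often such an estimate holds was counted on some computed cases of the class; for further cases it may hold less often.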